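Notes to self on `C[C@:1](N)([O:3]O)[C@H:4](N)[OH:8]>>C[C@@:1](N)([OH:8])[C@@H:4](N)[O:3]O`. Seeing the two structures, the forecaster thought of a swap: the hydroperoxy oxygen O3 and the hydroxyl oxygen O8 should trade carbons across the carbon-carbon bond that joins C1 and C4, and that bond should stay. What is drawn: C1 carries a methyl group, an amino group and O3, while C4 carries a hydrogen, an amino group and O8. C1-O3 breaks and C4-O8 breaks. C1-O8 forms and C4-O3 forms. The reacting atoms make a ring of four atoms at the transition state.

The forecaster reasoned that partly breaking two sigma bonds at once in such a small ring should be costly. It reasoned that the amino group on each carbon could donate as the oxygen leaves, and that this should take away only part of the cost. The barrier was therefore expected to remain well above that of a bond rotation or a proton transfer. The forecaster judged the hydroperoxy group the slightly better leaving group, so it expected C1-O3 to be somewhat more stretched than the forming C4-O3. Both distances should still be close to each other, the forecaster thought, because the exchange should be near synchronous. The forecaster argued that the two ends differ only in which carbon carries which oxygen, so the saddle point should lie midway between them.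

Now the optimised geometry, starting with O3. The breaking bond starts from a C1-O3 distance of 1.47 Å at the reactant end of the path, and the saddle point has a C1-O3 distance of 2.45 Å at the transition state. For this bond, the forecast of 2.05 Å for C1-O3 was 0.40 Å too short. The bond O3 makes to the other carbon shows a C4-O3 distance of 2.10 Å and ends as a C4-O3 distance of 1.44 Å at the product end of the path. The blind forecast of 1.98 Å for C4-O3 at the transition state was 0.12 Å too short, which counts as a hit. For O8 the saddle point has a C4-O8 distance of 1.80 Å and a C1-O8 distance of 1.97 Å.

Next question: how far has each bond come? A convention to keep in mind: bond orders are Wiberg bond orders in the IAO basis and charges are IAO charges, at B3LYP-D3(BJ)/def2-SVP. On the O3 side, C1-O3 has covered 94% of the way to its product bond order at the transition state, and C4-O3 has covered 26% of the way to its product bond order. On the O8 side, C4-O8 has covered 53% of the way to its product bond order, and C1-O8 has covered 29% of the way to its product bond order. The exchange is less synchronous, and the C1-O3 and C4-O3 distances differ more, than the forecaster expected. Across the ring, the four forming and breaking bonds have made 50% of their change in bond order on average. Where the saddle point lies: the blind forecast that the transition state would be central holds: the saddle point is central.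

The motion at the saddle point is worth a line too. The structure has a single imaginary frequency of 632i cm-1. Within that mode, of the stretching of the four forming and breaking bonds in the imaginary mode, C4-O8 makes up 46%, and of the stretching of the four forming and breaking bonds in the imaginary mode, C4-O3 makes up 40%.

Energies come at the end of these notes. Convention: unless something else is named, an energy here is an electronic energy at ωB97M-V/def2-TZVP on geometries from B3LYP-D3(BJ)/def2-SVP in the gas phase, and a barrier is counted from the minimum at the reactant end of the path. The two ends are separated by a reaction energy of 0.8 kcal/mol in electronic energy between the minima at the two ends of the path at ωB97M-V/def2-TZVP//B3LYP-D3(BJ)/def2-SVP in the gas phase. For the height of the saddle point, with the saddle point and the minima on both sides kept as optimised at B3LYP-D3(BJ)/def2-SVP, the barrier in electronic energy above the minimum at the reactant end of the path in the gas phase comes to 63.5 kcal/mol at B3LYP-D3(BJ)/def2-SVP, 71.6 kcal/mol at M06-2X/def2-TZVP and 66.8 kcal/mol at ωB97M-V/def2-TZVP. Verdict on the height: the blind forecast of 55.0 kcal/mol for the barrier in electronic energy above the minimum at the reactant end of the path at ωB97M-V/def2-TZVP//B3LYP-D3(BJ)/def2-SVP in the gas phase was 11.8 kcal/mol too low.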